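`COC[N:5]=[N+:1]=[N-:8].COC(=O)C[C:6](C)=[CH2:7]`

When people quote the barrier for this reaction, which of all the possible numbers are they quoting?

Look at the ring of five atoms in which the bonds change at the transition state: N5, N1, N8, C6 and C7. Here is the step as drawn: `COC[N:5]=[N+:1]=[N-:8].COC(=O)C[C:6](C)=[CH2:7]>>COC[N:5]1[N:1]=[N:8][C@@:6](C)(CC(=O)OC)[CH2:7]1`. As drawn, from left to right, this step is a 1,3-dipolar cycloaddition of an azide to an alkene.

Read the left side atom by atom. N5 carries the methoxymethyl group and stands at one end of the three-nitrogen chain, N1 stands in the middle, and N8 is the other end. In the alkene, C7 is a methylene end, while C6 carries a methyl group and a short chain ending in the ester group. On the right side, N5 is bonded to C7 and N8 is bonded to C6, so two bonds form, N5-C7 and N8-C6. The drawing also shows that N5-N1 drops to a single bond and C7-C6 drops to a single bond. The product ring holds three nitrogens and two carbons.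

One saddle point joins these two sides. What must we fix before we can name a number for it? How high does it stand under one stated convention? How far does that height move when the structures stay put and only the level of theory changes? And where does it go when a continuum solvent enters the calculation?

Let us fix the convention. The level is ωB97M-V/def2-TZVP//B3LYP-D3(BJ)/def2-SVP in the gas phase, the energies are given in electronic energy and a barrier is counted from the separated molecules, unless something else is named. The step carries a barrier of 20.0 kcal/mol in electronic energy above the separated molecules at ωB97M-V/def2-TZVP//B3LYP-D3(BJ)/def2-SVP in the gas phase.

That is one correct answer to your question, a number with its conditions attached. Now hold the structures still and swap only the way the energy is evaluated. Keeping the structures of the saddle point and of the minima on both sides as B3LYP-D3(BJ)/def2-SVP gave them, the barrier in electronic energy above the separated molecules in the gas phase is 11.4 kcal/mol at B3LYP-D3(BJ)/def2-SVP, 19.1 kcal/mol at M06-2X/6-311+G(d,p), 19.2 kcal/mol at ωB97X-D/6-311+G(d,p), 16.2 kcal/mol at ωB97X-D/def2-SVP and 20.0 kcal/mol at ωB97M-V/def2-TZVP.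

Every one of those values belongs to the same saddle point. Next, set each beside the value from the level that produced the geometries. Taking the pairs one at a time, in electronic energy in the gas phase, the change from B3LYP-D3(BJ)/def2-SVP to M06-2X/6-311+G(d,p)//B3LYP-D3(BJ)/def2-SVP raises the barrier, counted from the separated molecules, by 7.7 kcal/mol. For the second pair, in electronic energy in the gas phase, the change from B3LYP-D3(BJ)/def2-SVP to ωB97X-D/6-311+G(d,p)//B3LYP-D3(BJ)/def2-SVP raises the barrier, counted from the separated molecules, by 7.8 kcal/mol. And for the third, in electronic energy in the gas phase, the change from B3LYP-D3(BJ)/def2-SVP to ωB97X-D/def2-SVP//B3LYP-D3(BJ)/def2-SVP raises the barrier, counted from the separated molecules, by 4.8 kcal/mol.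

I give you no ruling on which of these is right; each value stays tied to its own name.

Last, the medium. Two solvents appear here, each under two continuum models, and all four comparisons concern the same saddle point. In the first comparison, at B3LYP-D3(BJ)/def2-SVP, in electronic energy, a conductor-like polarizable continuum model of acetonitrile in place of the gas phase raises the barrier, counted from the separated molecules, by 2.2 kcal/mol. In the second, at B3LYP-D3(BJ)/def2-SVP, in electronic energy, the SMD (solvation model based on density) continuum model of acetonitrile in place of the gas phase moves the barrier, counted from the separated molecules, by 0.9 kcal/mol: the two values count as about the same. In the third, at B3LYP-D3(BJ)/def2-SVP, in electronic energy, a conductor-like polarizable continuum model of toluene in place of the gas phase raises the barrier, counted from the separated molecules, by 1.3 kcal/mol. In the fourth, at B3LYP-D3(BJ)/def2-SVP, in electronic energy, the SMD (solvation model based on density) continuum model of toluene in place of the gas phase moves the barrier, counted from the separated molecules, by 0.0 kcal/mol: the two values count as about the same.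

That leaves the other end of the path, the product ring. The ring closure has a reaction energy that comes to -27.9 kcal/mol in electronic energy between the minima at the two ends of the path at ωB97M-V/def2-TZVP//B3LYP-D3(BJ)/def2-SVP in the gas phase. The same closure shows a reaction energy that comes to -23.8 kcal/mol in electronic energy between the minima at the two ends of the path at B3LYP-D3(BJ)/def2-SVP in the gas phase.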